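`CC(=O)O[C:7]([CH:1]=[CH2:9])=[CH2:5].C[N:2]=[O:8]`

Let us put the bonds on the board. C5-N2 forms and C9-O8 forms; these are the two new bonds. Inside the diene `CC(=O)O[C:7]([CH:1]=[CH2:9])=[CH2:5]`, C5-C7 drops to a single bond, C1-C9 drops to a single bond, and C7-C1 rises to a double bond. In the nitroso partner `C[N:2]=[O:8]`, N2-O8 drops to a single bond. What we draw on the right is `CC(=O)O[C:7]1=[CH:1][CH2:9][O:8][N:2](C)[CH2:5]1`, a six-membered ring that holds both the nitrogen and the oxygen, with the acetoxy group still on C7 and the methyl group still on N2.

At the saddle point the reacting atoms form a ring of six atoms, and the approach is exo. We keep one set of structures throughout, saddle point and minima on both sides, and every further level is a single point on these.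

Now our questions. How high is the barrier? How does the number differ when we hand the same structures to another level? What does the reaction energy do across the same list? Before any energy goes on the board we fix the convention: the level is B3LYP-D3(BJ)/def2-SVP in the gas phase and the energies are given in electronic energy, unless something else is named; a barrier is counted from the separated molecules.

For the barriers, we write them in one line: keeping the structures of the saddle point and of the minima on both sides as B3LYP-D3(BJ)/def2-SVP gave them, the barrier in electronic energy above the separated molecules in the gas phase is 11.1 kcal/mol at B3LYP-D3(BJ)/def2-SVP, 16.0 kcal/mol at B3LYP/6-31G(d), 14.2 kcal/mol at B3LYP-D3(BJ)/def2-TZVP, 18.1 kcal/mol at ωB97X-D/6-311+G(d,p) and 17.0 kcal/mol at ωB97X-D/def2-SVP.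

Next come the reaction energies, in the same order of levels. The geometry's own level has a reaction energy in electronic energy between the separate, relaxed molecules of the two sides at B3LYP-D3(BJ)/def2-SVP in the gas phase that comes to -34.4 kcal/mol. Beside it we write a reaction energy in electronic energy between the separate, relaxed molecules of the two sides at B3LYP/6-31G(d)//B3LYP-D3(BJ)/def2-SVP in the gas phase that comes to -28.4 kcal/mol. Then comes a reaction energy in electronic energy between the separate, relaxed molecules of the two sides at B3LYP-D3(BJ)/def2-TZVP//B3LYP-D3(BJ)/def2-SVP in the gas phase that comes to -27.8 kcal/mol. The fourth entry is a reaction energy in electronic energy between the separate, relaxed molecules of the two sides at ωB97X-D/6-311+G(d,p)//B3LYP-D3(BJ)/def2-SVP in the gas phase that comes to -33.8 kcal/mol. The list closes with a reaction energy in electronic energy between the separate, relaxed molecules of the two sides at ωB97X-D/def2-SVP//B3LYP-D3(BJ)/def2-SVP in the gas phase that comes to -39.6 kcal/mol.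

Now the shifts in the barrier, level by level. Set against B3LYP-D3(BJ)/def2-SVP, B3LYP/6-31G(d)//B3LYP-D3(BJ)/def2-SVP raises the barrier, counted from the separated molecules, by 4.9 kcal/mol, both in electronic energy in the gas phase. Set against B3LYP-D3(BJ)/def2-SVP, B3LYP-D3(BJ)/def2-TZVP//B3LYP-D3(BJ)/def2-SVP raises the barrier, counted from the separated molecules, by 3.1 kcal/mol, both in electronic energy in the gas phase. Set against B3LYP-D3(BJ)/def2-SVP, ωB97X-D/6-311+G(d,p)//B3LYP-D3(BJ)/def2-SVP raises the barrier, counted from the separated molecules, by 7.0 kcal/mol, both in electronic energy in the gas phase. Set against B3LYP-D3(BJ)/def2-SVP, ωB97X-D/def2-SVP//B3LYP-D3(BJ)/def2-SVP raises the barrier, counted from the separated molecules, by 5.9 kcal/mol, both in electronic energy in the gas phase.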